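Both paths in this case share one starting molecule, `CCCC1=CC(=O)[C@@H]1C`. It is a four-membered ring that carries a ketone, a ring double bond, a propyl group and a methyl group. With labels in place, `CCC[C:2]1=[CH:6][C:7](=O)[C@@H:1]1C`, C7 is the carbonyl carbon, C6 is the ring carbon with one hydrogen, C2 bears the propyl group and C1 bears the methyl group and one hydrogen. C7 is bonded to both C6 and C1, and the ring double bond lies between C2 and C6.

The step under discussion opens this ring: `CCC[C:2]1=[CH:6][C:7](=O)[C@@H:1]1C>>CCC/[C:2]([CH:6]=[C:7]=O)=[CH:1]/C`. As drawn, C7-C1 breaks. C6-C2 drops to a single bond. C7-C6 rises to a double bond, and the carbonyl carbon C7 becomes the central carbon of a ketene. C2-C1 rises to a double bond as well. The ring atoms thus become an open chain running C7, C6, C2, C1.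

The two paths make and break the same bonds, and they part only in the name of the new alkene. One path leads to the Z-alkene, `C/[CH:1]=[C:2](\[CH:6]=[C:7]=O)CCC`, and the other leads to the E-alkene, `C/[CH:1]=[C:2](/[CH:6]=[C:7]=O)CCC`. In each product the new alkene joins C1, with its methyl group and one hydrogen, to C2, with its propyl group and C6. The discussion here is confined to these two computed paths.

Several questions are open at this fork. Where does each transition state stand along its path? Do the two transition states differ in the charges at the ends of the breaking bond? How do the two reaction energies compare? And how high is the barrier on each path?

The transition states come first. Bond orders are Wiberg bond orders in the IAO basis and charges are IAO charges, at B3LYP-D3(BJ)/def2-SVP. Placed along the path from ring to open chain, the transition state is central in both paths. Turning to the two ends of the breaking bond, the two paths are about the same in the charge on C7 and the charge on C1, all at the transition state.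

Energies take up the remaining questions. What follows is electronic energy at ωB97M-V/def2-TZVP on geometries from B3LYP-D3(BJ)/def2-SVP in the gas phase, with each barrier counted from the reactant at its lowest located minimum, wherever nothing else is named. The end points of the step come next, and for the two products the reaction energy in electronic energy between the reactant and the product, each at its lowest located minimum at ωB97M-V/def2-TZVP//B3LYP-D3(BJ)/def2-SVP in the gas phase on the Z-alkene path, 1.7 kcal/mol, and that on the E-alkene path, 1.2 kcal/mol, are about the same.

That leaves the saddle points themselves, reached from the one reactant that the two paths share. For the barriers, from the Z-alkene path to the E-alkene path the barrier in electronic energy above the reactant at its lowest located minimum at ωB97M-V/def2-TZVP//B3LYP-D3(BJ)/def2-SVP in the gas phase goes down by 3.9 kcal/mol, from 32.3 kcal/mol to 28.4 kcal/mol. The verdict on the fork stands as follows: the E-alkene path is favoured over the Z-alkene path, of the paths computed. A last comparison sets the two saddle points side by side on the geometries themselves: the barrier in electronic energy above the reactant at its lowest located minimum at B3LYP-D3(BJ)/def2-SVP in the gas phase on the Z-alkene path, 29.4 kcal/mol, is higher than that on the E-alkene path, 25.3 kcal/mol.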